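Read off `c1ccc([C:8]([O:4][CH2:9][CH:6]=[CH2:2])=[S:3])cc1>>c1ccc([C:8](=[O:4])[S:3][CH2:2][CH:6]=[CH2:9])cc1`: a phenyl ring sits on C8, the carbon that carries both S3 and O4. S3 is doubly bonded to C8, and O4 singly. O4 bears an allyl chain: the methylene carbon C9, then C6 with its one hydrogen, then the terminal methylene C2, and C6 and C2 share the double bond. The reactant is the allyl ester of a thiobenzoic acid, with sulfur as the doubly bonded atom and the allyl chain on oxygen. The step is drawn as one shift of the allyl chain from oxygen to sulfur, with the terminal carbon as the new point of attachment: S3-C2 forms and O4-C9 breaks. At the transition state S3, C8, O4, C9, C6 and C2 make a ring of six atoms, in a boat shape. Around that ring, C8-O4 rises to a double bond and S3-C8 drops to a single bond, while C9-C6 rises to a double bond and C6-C2 drops to a single bond. The product is a thioester: O4 is now a carbonyl oxygen on C8, S3 bears the allyl chain at C2, and C9 is the new terminal methylene. This reaction's class has a card (the numbers of one class's reactions, counted together), which rests on 31 reactions of our own computing; each is, as drawn, a [3,3] rearrangement of an O-allylic thiono compound to the S-allylic thiolo compound, drawn as one step; all of them start from an O-allylic S-methyl xanthate, N,N-dimethylthionocarbamate, O-methyl thionocarbonate or thionoacetate whose allyl part bears one group, an aromatic ring, on the middle carbon, an O-allyl S-aryl xanthate, or an O-allyl thionoester with an aromatic ring on the thiocarbonyl carbon; for each the path counted is the one that passes through a boat-shaped saddle point. A barrier counts from the minimum at the reactant end of the path; all energies are electronic, at ωB97M-V/def2-TZVP//B3LYP-D3(BJ)/def2-SVP in the gas phase. 29.6 kcal/mol is the card's median barrier, and 27.4 kcal/mol to 32.3 kcal/mol holds eight of ten of its barriers. For a member left out, the estimate by the others' median lies 1.4 kcal/mol from its calculated barrier on the mean; it comes within two kcal/mol for 61% of the members. The card's estimate for this reaction, made without it, comes to 29.5 kcal/mol. This reaction's barrier from the calculation itself is 32.3 kcal/mol. Held against the range that eight in ten of the card's barriers fill, this barrier lies at its upper edge, within 0.1 kcal/mol of that end. At 2.8 kcal/mol too low, the estimate's miss is larger than the card's mean error of 1.4 kcal/mol. At the saddle point, for S3-C2 eight of ten of the card's reactions have 2.49 Å to 2.61 Å, the card estimates 2.55 Å, and the calculation gives 2.54 Å; for O4-C9 eight of ten of the card's reactions have 1.84 Å to 1.91 Å, the card estimates 1.89 Å, and the calculation gives 1.89 Å.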